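The reaction `CC[N+:2](=[CH2:6])[O-:3].C[C:4](C)=[CH:1]C(=O)C(F)(F)F>>CC[N:2]1[CH2:6][C:4](C)(C)[C@@H:1](C(=O)C(F)(F)F)[O:3]1` joins `[CH2:6]=[N+:2]([O-:3])CC` to the alkene `C[C:4](C)=[CH:1]C(=O)C(F)(F)F`. In the first molecule N2 carries an ethyl group and the formal positive charge, O3 carries the formal negative charge, and C6 is a methylene end. In the alkene C4 carries two methyl groups, while C1 carries one hydrogen and a trifluoroacetyl group. C6-C4 and O3-C1 form, and a five-membered ring closes through N2, C6, C4, C1 and O3. In the same step C6-N2 drops to a single bond and C4-C1 drops to a single bond. The second reaction, `CC[N+:2](=[CH2:6])[O-:3].C[C:4](C)=[CH:1]C(F)(F)F>>CC[N:2]1[CH2:6][C:4](C)(C)[C@@H:1](C(F)(F)F)[O:3]1`, differs in one group: C1 now bears a trifluoromethyl group. The varied group thus sits directly on an atom that gains a new bond, and C4 lies next to that atom.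

The forecaster reasoned that the barrier should depend on how strongly the group on C1 pulls electron density out of the double bond. It reasoned that the conjugated carbonyl of the trifluoroacetyl group should take up the negative charge developing at C1. The forecaster thought that the trifluoromethyl group would withdraw through its single bonds alone and that it would offer no such sink for charge. The forecaster reasoned that both members would pay the same price at C4 and that the difference should come almost entirely from electronic activation. The forecaster concluded that the trifluoroacetyl member would have the clearly lower barrier and that the gap would be the one typical of replacing an inductive group by a conjugated carbonyl on the reacting carbon.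

Energies are given in electronic energy at ωB97M-V/def2-TZVP//B3LYP-D3(BJ)/def2-SVP in the gas phase and a barrier is counted from the separated molecules, unless something else is named. Each member's transition state is the exo one; the endo paths are not compared here. The blind forecast that the trifluoroacetyl member would have the lower barrier holds: the barrier in electronic energy above the separated molecules at ωB97M-V/def2-TZVP//B3LYP-D3(BJ)/def2-SVP in the gas phase for the trifluoroacetyl member, 11.9 kcal/mol, is lower than that for the trifluoromethyl member, 14.7 kcal/mol. On the size of the gap, the blind forecast of 5.0 kcal/mol for the gap by which the trifluoroacetyl member would lie below the other, both barriers taken in electronic energy above the separated molecules at ωB97M-V/def2-TZVP//B3LYP-D3(BJ)/def2-SVP in the gas phase, came out 2.2 kcal/mol too large. In the calculation, the barrier in electronic energy above the separated molecules at ωB97M-V/def2-TZVP//B3LYP-D3(BJ)/def2-SVP in the gas phase of the trifluoroacetyl member lies 2.8 kcal/mol below that of the trifluoromethyl member. For comparison, the barrier in electronic energy above the separated molecules at B3LYP-D3(BJ)/def2-SVP in the gas phase for the trifluoromethyl member, 8.4 kcal/mol, is higher than that for the trifluoroacetyl member, 5.3 kcal/mol.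

The transition states come next, one bond at a time. By bond order is meant the Wiberg bond order in the IAO basis, at B3LYP-D3(BJ)/def2-SVP. The opening question concerns O3-C1, the bond that closes on the carbon bearing the varied group. The share of its change in bond order that O3-C1 has made at the transition state of the trifluoromethyl member, 36%, is larger than that at the transition state of the trifluoroacetyl member, 22%. The other new bond, C6-C4, closes on the alkene carbon with the two methyl groups. The share of its change in bond order that C6-C4 has made at the transition state of the trifluoromethyl member, 45%, is smaller than that at the transition state of the trifluoroacetyl member, 53%. Within one member the two bonds can be set side by side: at the transition state of the trifluoroacetyl member, O3-C1 is less advanced than C6-C4. The mean share of their change in bond order that the two forming bonds have made at the transition state of the trifluoromethyl member, 40%, and that at the transition state of the trifluoroacetyl member, 38%, are about the same. How evenly the bonds change is a separate matter. The synchronicity at the transition state of the trifluoroacetyl member, 0.59, is smaller than that at the transition state of the trifluoromethyl member, 0.88. On the path as a whole, the transition state of the trifluoroacetyl member is early, and the transition state of the trifluoromethyl member is central.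

The step ends in the ring compounds `CCN1CC(C)(C)[C@@H](C(=O)C(F)(F)F)O1` and `CCN1CC(C)(C)[C@@H](C(F)(F)F)O1`. The reaction energy in electronic energy between the separate, relaxed molecules of the two sides at ωB97M-V/def2-TZVP//B3LYP-D3(BJ)/def2-SVP in the gas phase for the trifluoromethyl member, -32.5 kcal/mol, is lower than that for the trifluoroacetyl member, -28.8 kcal/mol.

Does the progress of O3-C1 at the transition state go along with the barrier in this pair?

In this pair the lower barrier in electronic energy above the separated molecules at ωB97M-V/def2-TZVP//B3LYP-D3(BJ)/def2-SVP in the gas phase goes with the smaller share of its change in bond order that O3-C1 has made at the transition state.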